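The case under discussion is `Br[C:2]([CH:5]=[CH2:8])=[CH2:6].C/[N:3]=[CH:1]/C1CCC1>>C[N:3]1[CH2:6][C:2](Br)=[CH:5][CH2:8][C@@H:1]1C1CCC1`, in which a bromine sits on C2 of the diene, next to C5 and to the methylene end C6, while the imine nitrogen N3 carries a methyl group and the imine carbon C1 carries a cyclobutyl group. As drawn, from left to right, this step is a hetero-Diels-Alder reaction of a diene with a heterodienophile. As drawn, two bonds form, C8-C1 and C6-N3, and a six-membered ring closes through N3, C6, C2, C5, C8 and C1. In the drawn product C2-C6, C8-C5 and C1-N3 have each dropped to a single bond, and C5-C2 has risen to a double bond.

How high should the climb to that ring be? The forecaster reasoned that neither partner was strongly activated. The forecaster judged the imine a modest acceptor with no acyl or sulfonyl group on nitrogen. The forecaster thought that the bromine would do little to raise the diene energy. The forecaster assumed that the diene must adopt its less stable cisoid arrangement. The forecaster inferred its electronic barrier from these points. For the energy of the whole step, the forecaster reasoned that turning two pi bonds into two sigma bonds should release a great deal. It thought that the carbon-nitrogen pi bond was a weaker one to sacrifice than a carbon-carbon one, so that the release should be smaller than in an all-carbon case, but that reasoning is mistaken: the carbon-nitrogen pi bond is about as strong or stronger, and sacrificing a weaker bond would release more.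

Unless something else is named, an energy here is an electronic energy at ωB97M-V/def2-TZVP on geometries from B3LYP-D3(BJ)/def2-SVP in the gas phase and a barrier is counted from the separated molecules. The path computed for this step runs through the endo saddle point, though the exo one is lower in energy. The calculation gives a barrier of 24.5 kcal/mol above the separated molecules, in electronic energy at ωB97M-V/def2-TZVP//B3LYP-D3(BJ)/def2-SVP in the gas phase. The blind forecast of 26.0 kcal/mol for the barrier in electronic energy above the separated molecules at ωB97M-V/def2-TZVP//B3LYP-D3(BJ)/def2-SVP in the gas phase was 1.5 kcal/mol too high, which counts as a hit.

That figure is a bare electronic energy, and the kind of energy can change from there. Zero-point energy enters with a barrier of 26.3 kcal/mol above the separated molecules, in electronic energy with zero-point energy at ωB97M-V/def2-TZVP//B3LYP-D3(BJ)/def2-SVP in the gas phase. Enthalpy comes next, with a barrier of 25.6 kcal/mol above the separated molecules, in enthalpy at ωB97M-V/def2-TZVP//B3LYP-D3(BJ)/def2-SVP in the gas phase. The harmonic treatment then yields a barrier of 40.0 kcal/mol above the separated molecules, in free energy (harmonic, 1 atm) at ωB97M-V/def2-TZVP//B3LYP-D3(BJ)/def2-SVP in the gas phase. The low modes after Grimme yield a barrier of 40.5 kcal/mol above the separated molecules, in free energy (low modes after Grimme, 1 atm) at ωB97M-V/def2-TZVP//B3LYP-D3(BJ)/def2-SVP in the gas phase. The standard state of a free energy for a dissolved species is the reference concentration at which that species is taken to be present. On that footing the harmonic treatment gives way to a barrier of 38.2 kcal/mol above the separated molecules, in free energy (harmonic, 1 M) at ωB97M-V/def2-TZVP//B3LYP-D3(BJ)/def2-SVP in the gas phase. The low-mode treatment stands at a barrier of 38.7 kcal/mol above the separated molecules, in free energy (low modes after Grimme, 1 M) at ωB97M-V/def2-TZVP//B3LYP-D3(BJ)/def2-SVP in the gas phase.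

The level of theory is the next variable. Keeping the structures of the saddle point and of the minima on both sides as B3LYP-D3(BJ)/def2-SVP gave them, the barrier in electronic energy above the separated molecules in the gas phase is 18.7 kcal/mol at B3LYP-D3(BJ)/def2-SVP, 20.5 kcal/mol at M06-2X/6-31G(d), 19.4 kcal/mol at PBE0-D3(BJ)/def2-TZVP and 24.5 kcal/mol at ωB97M-V/def2-TZVP. Two shifts can be read against the first of these values. In electronic energy in the gas phase, the change from B3LYP-D3(BJ)/def2-SVP to M06-2X/6-31G(d)//B3LYP-D3(BJ)/def2-SVP raises the barrier, counted from the separated molecules, by 1.8 kcal/mol. In electronic energy in the gas phase, the change from B3LYP-D3(BJ)/def2-SVP to PBE0-D3(BJ)/def2-TZVP//B3LYP-D3(BJ)/def2-SVP moves the barrier, counted from the separated molecules, by 0.7 kcal/mol: the two values count as about the same.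

The continuum media come last, beginning with two models of one solvent. Going from the gas phase to a conductor-like polarizable continuum model of acetonitrile at B3LYP-D3(BJ)/def2-SVP, in electronic energy, moves the barrier, counted from the separated molecules, by 0.6 kcal/mol: the two values count as about the same, and going from the gas phase to the SMD (solvation model based on density) continuum model of acetonitrile at B3LYP-D3(BJ)/def2-SVP, in electronic energy, moves the barrier, counted from the separated molecules, by 0.2 kcal/mol: the two values count as about the same. The other solvent is treated under the same two models. Going from the gas phase to a conductor-like polarizable continuum model of toluene at B3LYP-D3(BJ)/def2-SVP, in electronic energy, moves the barrier, counted from the separated molecules, by 0.3 kcal/mol: the two values count as about the same, and going from the gas phase to the SMD (solvation model based on density) continuum model of toluene at B3LYP-D3(BJ)/def2-SVP, in electronic energy, moves the barrier, counted from the separated molecules, by 0.2 kcal/mol: the two values count as about the same.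

The step ends at `CN1CC(Br)=CC[C@@H]1C1CCC1`. It shows a reaction energy that comes to -30.1 kcal/mol between the minima at the two ends of the path, in electronic energy at B3LYP-D3(BJ)/def2-SVP in the gas phase. It also shows a reaction energy that comes to -31.8 kcal/mol between the minima at the two ends of the path, in electronic energy at ωB97M-V/def2-TZVP//B3LYP-D3(BJ)/def2-SVP in the gas phase. The step further has a reaction energy that comes to -35.1 kcal/mol between the separate, relaxed molecules of the two sides, in electronic energy at ωB97M-V/def2-TZVP//B3LYP-D3(BJ)/def2-SVP in the gas phase. The blind forecast of -30.0 kcal/mol for the reaction energy in electronic energy between the separate, relaxed molecules of the two sides at ωB97M-V/def2-TZVP//B3LYP-D3(BJ)/def2-SVP in the gas phase was 5.1 kcal/mol too high.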